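`FC(F)(F)c1ccc(-c2cc[n:8][c:6]([N:3]=[N+:9]=[N-:4])c2)cc1`

An azide group sits on C6, right next to the ring nitrogen N8, in this step: `FC(F)(F)c1ccc(-c2cc[n:8][c:6]([N:3]=[N+:9]=[N-:4])c2)cc1>>FC(F)(F)c1ccc(-c2cc[n:8]3[n:4][n:9][n:3][c:6]3c2)cc1`

On the left, C6 is a carbon of the pyridine ring and carries the azide chain through N3. N8 is the neighbouring ring nitrogen, and it bears no substituent. The chain runs from N3 through N9, drawn with a positive formal charge, to the terminal nitrogen N4, drawn with a negative one. Across the pyridine ring from N8, in the para position, sits a phenyl ring, and this phenyl ring carries a trifluoromethyl group at its own para position. Neither of these two groups is attached to a reacting atom.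

On the right, N4 is bonded to N8, so N8-N4 forms. The structure drawn there holds a five-membered ring fused to a six-membered ring. Read around the new ring, the atoms run N8, N4, N9, N3, C6 and back to N8, so C6-N3 and N9-N4 are part of it as well. The step drawn here, read from left to right, is an azide-tetrazole ring closure.

Where on the path does the transition state lie? The place to look is the gap between the two ends of the new ring, N8 and N4. By bond order is meant the Wiberg bond order in the IAO basis, by charge the IAO charge. Energies are given in electronic energy at B3LYP-D3(BJ)/def2-SVP in the gas phase, unless something else is named, and a barrier is counted from the minimum at the reactant end of the path. At the saddle point, the atoms stand like this: at 48% of the stretch of the path in which the bonds change the electronic energy at B3LYP-D3(BJ)/def2-SVP in the gas phase is 20.8 kcal/mol above the minimum at the reactant end of the path, with N8-N4 at 1.97 Å (bond order 0.45). Judged by how far the bond changes have come, the transition state is early.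

How high is this saddle point? The climb comes out as a 20.8 kcal/mol barrier in electronic energy above the minimum at the reactant end of the path at B3LYP-D3(BJ)/def2-SVP in the gas phase. Beside it stands a 20.3 kcal/mol barrier in electronic energy above the minimum at the reactant end of the path at ωB97M-V/def2-TZVP//B3LYP-D3(BJ)/def2-SVP in the gas phase.

In how many stages do the bonds change? Along the path the bonds change in one stage. Of the bonds in the new ring, the one to follow is the bond between the two ring ends. N8-N4 is half changed at 60% of the stretch of the path in which the bonds change.

What distance do the two nitrogens reach once the stretch of bond change has run its course, and what energy belongs to that geometry? The same pair of atoms gives the answer: at 100% of the stretch of the path in which the bonds change the electronic energy at B3LYP-D3(BJ)/def2-SVP in the gas phase is 5.2 kcal/mol above the minimum at the reactant end of the path, with N8-N4 at 1.42 Å (bond order 1.12). The point at 100% of that stretch is not the path's end: its energy stands 3.5 kcal/mol above the minimum at the product end of the path. The calculation gives a reaction energy in electronic energy between the minima at the two ends of the path at B3LYP-D3(BJ)/def2-SVP in the gas phase that comes to 1.7 kcal/mol. This step's reaction energy is better taken from ωB97M-V/def2-TZVP, which on the same geometries gives -3.8 kcal/mol. In electronic energy the step is therefore downhill, not uphill.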